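The bonds to be made and broken are read from the drawing `O=[C:1]([N:7]=[N+:8]=[N-:6])[C:3]1(c2ccccc2Cl)CC1>>[N:6]#[N:8].O=[C:1]=[N:7][C:3]1(c2ccccc2Cl)CC1`: C3-N7 forms, while C3-C1 and N7-N8 break. As drawn, from left to right, this step is a Curtius rearrangement. The single reactant, `[N-:6]=[N+:8]=[N:7][C:1](=O)[C:3]1(c2ccccc2Cl)CC1`, is an acyl azide. Its carbonyl carbon C1 holds the azide chain through N7, and that chain runs from N7 through N8 to N6, with a formal positive charge on N8 and a formal negative charge on N6. The other substituent on C1 is C3. The reactant also carries a three-membered carbon ring. C3 is a member of that ring and bears an ortho-chlorophenyl group, and with its bond to C1 it is a carbon without hydrogen. The product side holds two molecules. One is dinitrogen, `[N:6]#[N:8]`, made of N6 and N8, and N8-N6, drawn double in the azide chain, is drawn triple here. The other is an isocyanate, `O=[C:1]=[N:7][C:3]1(c2ccccc2Cl)CC1`, in which N7 stands between C1 and C3. N7 is the atom at the centre of the change: on the left it is joined to C1 and N8, on the right to C1 and C3. C1-N7 rises to a double bond, which gives C1 two double bonds, one to its oxygen and one to N7. Both product molecules are drawn without formal charges. The two products contain all the atoms of the reactant, and no further reagent appears in the drawing. For both reaction energies the reactant side's energy is taken off the product side's: a difference between the separate, relaxed molecules of the two sides; energies, geometries and harmonic frequencies alike come from B3LYP-D3(BJ)/def2-SVP, gas phase; throughout this class one molecule becomes two; free energies are for ideal gases at 298.15 K, each species at 1 atm. A correction of -13.0 kcal/mol leads from this step's reaction energy of -40.4 kcal/mol in electronic energy to -53.4 kcal/mol in free energy. By itself the entropy term is -11.2 kcal/mol: each of the two products has translation and rotation of its own, where the one reactant had a single share; zero-point energy and thermal enthalpy make up the other -1.8 kcal/mol of the correction. Whatever the class, over 8,144 computed steps in which one molecule becomes two, the largest with 24 non-hydrogen atoms, the corrections centre on a median of -15.1 kcal/mol, with four in five between -17.1 kcal/mol and -13.3 kcal/mol; where no class is known, take 15.1 kcal/mol off the electronic reaction energy and keep a margin of 2.0 kcal/mol. The margin is too narrow for some kinds of splitting, though, which take off about 18 kcal/mol. Set apart as this class, 224 counted steps show a median correction of -12.7 kcal/mol, with -13.3 kcal/mol to -12.0 kcal/mol for four in five; the step told here stands inside that range. For a further step of the class: take 12.7 kcal/mol off its electronic reaction energy to obtain the one in free energy; margin 0.7 kcal/mol (how far that range reaches from its median); both margins are on the correction between the two kinds of energy, neither on the level's own error. Here the rule by the count of molecules yields -55.5 kcal/mol and the calculation -53.4 kcal/mol: a gap of 2.1 kcal/mol, outside that rule's margin of 2.0 kcal/mol. The class's rule on this step: -40.4 kcal/mol less 12.7 kcal/mol gives -53.1 kcal/mol, 0.3 kcal/mol from the computed -53.4 kcal/mol, inside the class's margin of 0.7 kcal/mol; of the two the class's rule lands nearer. B3LYP-D3(BJ)/def2-SVP puts this step's electronic reaction energy too high: on the same geometries ωB97M-V/def2-TZVP gives -49.4 kcal/mol.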